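When you say "the barrier" of this step, which number do you mean?

Let us look at what is drawn before we come to any number: `COC(=O)[N:2]=[N+:4]=[N-:9].C[C:5]#[C:8]Br>>COC(=O)[n:2]1[n:4][n:9][c:8](Br)[c:5]1C`. N2 carries the ester group and stands at one end of the azide, N9 stands at the other end, and N4 lies between them. On the alkyne, C5 carries the methyl group and C8 carries the bromine. Two new bonds form, N2-C5 and N9-C8. The product is a five-membered ring.

As drawn, from left to right, this step is a 1,3-dipolar cycloaddition of an azide to an alkyne.

The forecaster reasoned that the ester group on N2 would lower the frontier orbitals of the azide. It expected the bromine on C8 to polarize the triple bond, with C5 the more nucleophilic carbon. The forecaster judged that these effects should bring the barrier somewhat below that of an unactivated azide and a plain alkyne. The forecaster reasoned that the two new sigma bonds and the delocalization in the ring should outweigh the pi bonds lost. It expected the acyl group on the ring nitrogen to reduce that gain only slightly.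

Now for the numbers, and one convention before them: energies are given in electronic energy at ωB97M-V/def2-TZVP//B3LYP-D3(BJ)/def2-SVP in the gas phase and a barrier is counted from the separated molecules, unless something else is named. On that footing the calculation gives a 22.6 kcal/mol barrier at ωB97M-V/def2-TZVP//B3LYP-D3(BJ)/def2-SVP in the gas phase, in electronic energy, above the separated molecules. The blind forecast of 24.0 kcal/mol for the barrier in electronic energy above the separated molecules at ωB97M-V/def2-TZVP//B3LYP-D3(BJ)/def2-SVP in the gas phase came out 1.4 kcal/mol too high, which counts as a hit.

Next, the starting point. The two molecules also form a complex at the reactant end of the path, and that minimum is a second zero. From there the calculation finds a 27.2 kcal/mol barrier at ωB97M-V/def2-TZVP//B3LYP-D3(BJ)/def2-SVP in the gas phase, in electronic energy, above the complex of the two partners. The level that produced the geometries has its own gap between these two zeros. Counted from the complex of the two partners the barrier in electronic energy at B3LYP-D3(BJ)/def2-SVP in the gas phase is 7.2 kcal/mol higher than counted from the separated molecules. Keep basis-set superposition in mind: with a double-zeta basis, partners that sit close use each other's basis functions, so the complex and the saddle point both come out a few kcal/mol too low relative to the separated molecules.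

Then comes the level of theory, with the structures left untouched. Here keeping the structures of the saddle point and of the minima on both sides as B3LYP-D3(BJ)/def2-SVP gave them, the barrier in electronic energy above the separated molecules in the gas phase is 16.2 kcal/mol at B3LYP-D3(BJ)/def2-SVP, 14.5 kcal/mol at B3LYP-D3(BJ)/6-31G(d), 21.3 kcal/mol at ωB97X-D/def2-SVP, 25.0 kcal/mol at ωB97X-D/def2-TZVP and 22.6 kcal/mol at ωB97M-V/def2-TZVP. Each comparison can also be read against the level of the geometries. Within one functional, from B3LYP-D3(BJ)/def2-SVP to B3LYP-D3(BJ)/6-31G(d)//B3LYP-D3(BJ)/def2-SVP the barrier, counted from the separated molecules, falls by 1.7 kcal/mol; both barriers are in electronic energy in the gas phase. With a change of functional, from B3LYP-D3(BJ)/def2-SVP to ωB97X-D/def2-SVP//B3LYP-D3(BJ)/def2-SVP the barrier, counted from the separated molecules, rises by 5.1 kcal/mol; both barriers are in electronic energy in the gas phase. The remaining comparison runs as follows: from B3LYP-D3(BJ)/def2-SVP to ωB97X-D/def2-TZVP//B3LYP-D3(BJ)/def2-SVP the barrier, counted from the separated molecules, rises by 8.8 kcal/mol; both barriers are in electronic energy in the gas phase.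

That leaves the question of where the step leads. The path ends with a -65.0 kcal/mol reaction energy at ωB97M-V/def2-TZVP//B3LYP-D3(BJ)/def2-SVP in the gas phase, in electronic energy, between the minima at the two ends of the path. The same path also shows a -62.5 kcal/mol reaction energy at B3LYP-D3(BJ)/def2-SVP in the gas phase, in electronic energy, between the minima at the two ends of the path. The two sides have a -69.6 kcal/mol reaction energy at ωB97M-V/def2-TZVP//B3LYP-D3(BJ)/def2-SVP in the gas phase, in electronic energy, between the separate, relaxed molecules of the two sides. The blind forecast of -62.0 kcal/mol for the reaction energy in electronic energy between the separate, relaxed molecules of the two sides at ωB97M-V/def2-TZVP//B3LYP-D3(BJ)/def2-SVP in the gas phase came out 7.6 kcal/mol too high.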